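How high is the barrier of this step, and which of the numbers quoted for it counts as the barrier?

Let us begin with the drawing: `C/[CH:8]=[CH:7]/[CH:6]=[CH2:2].C[C:5]1=[CH:1]CCC1=O>>C[C@H:8]1[CH:7]=[CH:6][CH2:2][C@:5]2(C)C(=O)CC[C@H:1]12`. C8 carries a methyl group and ends a chain of four carbons that runs through C7 and C6 to C2, and C2 is a bare methylene end. In the ring of five, C5 carries a methyl group and stands next to the carbonyl carbon, while C1 carries a single hydrogen. Two new bonds close, C2-C5 and C8-C1. C5-C1 drops to a single bond, C7-C8 and C2-C6 drop to a single bond too, and C6-C7 rises to a double bond. The step drawn here, read from left to right, is a Diels-Alder reaction.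

Before any calculation, what would one expect from these structures? The forecaster reasoned that forming a quaternary centre at C5 would raise the barrier. It thought that the ring around C5 and C1 would add a little more. The forecaster reasoned that two pi bonds would turn into two sigma bonds, so it expected a strongly exothermic step.

We need a convention first: unless something else is named, barriers are counted from the separated molecules and given in electronic energy, in the gas phase, at ωB97M-V/def2-TZVP//B3LYP-D3(BJ)/def2-SVP. On that footing the calculation gives the step a 22.5 kcal/mol barrier at ωB97M-V/def2-TZVP//B3LYP-D3(BJ)/def2-SVP in the gas phase, in electronic energy, above the separated molecules. As for the height of this climb, the blind forecast of 24.0 kcal/mol for the barrier in electronic energy above the separated molecules at ωB97M-V/def2-TZVP//B3LYP-D3(BJ)/def2-SVP in the gas phase lies 1.5 kcal/mol over the calculated value and counts as a hit.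

Now walk from one kind of energy to the next. Zero-point energy brings the step to a 24.7 kcal/mol barrier at ωB97M-V/def2-TZVP//B3LYP-D3(BJ)/def2-SVP in the gas phase, in electronic energy with zero-point energy, above the separated molecules. Enthalpy comes next, with a 23.6 kcal/mol barrier at ωB97M-V/def2-TZVP//B3LYP-D3(BJ)/def2-SVP in the gas phase, in enthalpy, above the separated molecules. The free energy of activation is the difference in Gibbs free energy between the saddle point and whatever the count starts from, the quantity that enters a rate. For this step it stands at a 39.0 kcal/mol barrier at ωB97M-V/def2-TZVP//B3LYP-D3(BJ)/def2-SVP in the gas phase, in free energy (harmonic, 1 atm), above the separated molecules. Treating the low modes differently gives a 39.1 kcal/mol barrier at ωB97M-V/def2-TZVP//B3LYP-D3(BJ)/def2-SVP in the gas phase, in free energy (low modes after Grimme, 1 atm), above the separated molecules. The standard state is the last thing to vary, and it leads to a 37.1 kcal/mol barrier at ωB97M-V/def2-TZVP//B3LYP-D3(BJ)/def2-SVP in the gas phase, in free energy (harmonic, 1 M), above the separated molecules. With both changes, the step has a 37.2 kcal/mol barrier at ωB97M-V/def2-TZVP//B3LYP-D3(BJ)/def2-SVP in the gas phase, in free energy (low modes after Grimme, 1 M), above the separated molecules.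

So far every count started from the separated molecules. The count can also start from the complex of the two partners. That start gives a 23.6 kcal/mol barrier at ωB97M-V/def2-TZVP//B3LYP-D3(BJ)/def2-SVP in the gas phase, in electronic energy, above the complex of the two partners. Its free-energy counterpart is a 29.6 kcal/mol barrier at ωB97M-V/def2-TZVP//B3LYP-D3(BJ)/def2-SVP in the gas phase, in free energy (harmonic, 1 M), above the complex of the two partners.

Where does the step lead? It ends with a reaction energy of -33.2 kcal/mol at ωB97M-V/def2-TZVP//B3LYP-D3(BJ)/def2-SVP in the gas phase, in electronic energy, between the minima at the two ends of the path. The other count has a reaction energy of -36.6 kcal/mol at ωB97M-V/def2-TZVP//B3LYP-D3(BJ)/def2-SVP in the gas phase, in electronic energy, between the separate, relaxed molecules of the two sides. The blind forecast of -35.0 kcal/mol for the reaction energy in electronic energy between the separate, relaxed molecules of the two sides at ωB97M-V/def2-TZVP//B3LYP-D3(BJ)/def2-SVP in the gas phase lies 1.6 kcal/mol over the calculated value and counts as a hit.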